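In `C/[CH:5]=[CH:4]/[CH-:3][N+:2]#[C:9]c1cccc(Cl)c1>>C[C@@H:5]1[CH:4]=[CH:3][N:2]=[C:9]1c1cccc(Cl)c1` no bond has to be broken, and one has to be made: C9-C5, which joins the two ends of a five-atom chain. The step drawn here, read from left to right, is a 1,5-electrocyclisation of a C-vinyl nitrile ylide. The reactant is neutral overall and carries two formal charges: the plus charge stands on N2, and the minus charge on C3, which bears one hydrogen. N2 is triply bonded to C9, and C9 bears a meta-chlorophenyl ring. On the other side of N2, C3 is singly bonded to C4, and C4 is doubly bonded to C5, which bears a methyl group and one hydrogen. In the product, C9-C5 closes a five-membered ring of C5, C4, C3, N2 and C9. C4-C5 drops to a single bond, and C3-C4 rises to a double bond. Between N2 and C9 a double bond now stands in place of the triple bond, and both formal charges are gone. C5 is now a stereocentre, with its configuration as drawn. Electronic energies in the gas phase, barriers from the reactant at its lowest located minimum; both levels on geometries from B3LYP-D3(BJ)/def2-SVP. -0.5 kcal/mol: by so much this step's barrier moves from B3LYP-D3(BJ)/def2-SVP, 12.1 kcal/mol, to B3LYP-D3(BJ)/def2-TZVP, 11.6 kcal/mol. The moves of 145 steps computed alike in its class have the median -0.6 kcal/mol; eight of ten of those steps lie between -1.0 kcal/mol and -0.4 kcal/mol: this step lies inside that span. For a next step computed alike, put the B3LYP-D3(BJ)/def2-TZVP barrier at the B3LYP-D3(BJ)/def2-SVP barrier plus the class's median, allowance 0.4 kcal/mol: for eight of ten or more of the counted steps the allowance was enough. Left as it stands, this step's 12.1 kcal/mol at B3LYP-D3(BJ)/def2-SVP lies 0.5 kcal/mol from its barrier at B3LYP-D3(BJ)/def2-TZVP; adding the median gives 11.5 kcal/mol and leaves 0.1 kcal/mol: within the allowance. This step belongs to the 145 steps counted.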